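What happens to the bonds of a nitrone and an alkyne between the two sides of this step, atom by atom? The groups on and next to the reacting atoms can be read from the reaction as drawn: `CC[N+:1](=[CH2:5])[O-:7].CO[C:9]#[CH:4]>>CC[N:1]1[CH2:5][CH:4]=[C:9](OC)[O:7]1`. As drawn, from left to right, this step is a 1,3-dipolar cycloaddition of a nitrone to an alkyne. The nitrone `[CH2:5]=[N+:1]([O-:7])CC` has an ethyl group on N1, which carries a formal positive charge and is doubly bonded to C5, a methylene end; O7, on N1, carries a formal negative charge. The alkyne `[CH:4]#[C:9]OC` is terminal: C4 bears one hydrogen, and C9 bears a methoxy group. The product `CC[N:1]1[CH2:5][CH:4]=[C:9](OC)[O:7]1` is one neutral molecule with a ring of five atoms. Two bonds form: C5-C4 joins the methylene end to the terminal alkyne carbon, and O7-C9 joins the negatively charged oxygen to the carbon with the methoxy group. With the new bond, C9 bears two oxygen atoms. C5-N1 drops to a single bond, and C4-C9 drops to a double bond. No bond breaks as drawn, and the formal charges on N1 and O7 are gone. The level is B3LYP-D3(BJ)/def2-SVP in the gas phase, for geometries and harmonic frequencies too; in this class two molecules become one; for both reaction energies the reactant side's energy is taken off the product side's: a difference between the separate, relaxed molecules of the two sides. This step's reaction energy: -59.2 kcal/mol in electronic energy, -54.9 kcal/mol with zero-point energy; the correction is +4.3 kcal/mol. The correction is a change in zero-point energy, the energy that every vibration keeps even at absolute zero: one molecule made from two has more vibrations than the two had together. Whatever the class, over 22,029 computed steps in which two molecules become one, the largest with 28 non-hydrogen atoms, the middle one of the corrections is +4.5 kcal/mol; four in five stay between +3.4 kcal/mol and +5.6 kcal/mol; for a step whose class is not counted, that gives: electronic reaction energy plus 4.5 kcal/mol, margin 1.1 kcal/mol. That margin comes from the classes counted, most of them cycloadditions, and holds less often outside them. Set apart as this class, 424 counted steps show a median correction of +3.9 kcal/mol, with +3.3 kcal/mol to +4.3 kcal/mol for four in five; this step's own correction lies at the upper end of that range. The finer rule puts the reaction energy with zero-point energy of a further step of the class at its electronic reaction energy plus 3.9 kcal/mol, margin 0.6 kcal/mol, that range's farthest reach from its median; it is the correction's spread that the margin measures: how accurate the reaction energy is at this level is another matter. For this step the count of molecules alone leads to -54.7 kcal/mol, the calculation to -54.9 kcal/mol: a gap of 0.2 kcal/mol, inside the count's margin of 1.1 kcal/mol. The class's rule on this step: -59.2 kcal/mol plus 3.9 kcal/mol gives -55.3 kcal/mol, 0.4 kcal/mol from the computed -54.9 kcal/mol, inside the class's margin of 0.6 kcal/mol; the nearer estimate is the coarser one.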